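`COC(=O)O[C:4](=[CH2:7])[CH2:1][O:5][C:9](OC)=[CH2:6]`

A: Start with the ring of six reacting atoms at the saddle point: C1, C4, C7, C6, C9 and O5. In the calculation its shape is a boat. The molecule that enters is `COC(=O)O[C:4](=[CH2:7])[CH2:1][O:5][C:9](OC)=[CH2:6]`.
B: Read the chain for me as drawn.
A: O5 links C1 to C9. C9 carries a methoxy group and a double bond to the methylene C6. C1 is bonded to C4, which carries the methyl carbonate oxygen and a double bond to the methylene C7.
B: Then the two methylene ends meet?
A: Yes. C6-C7 forms. O5-C1 breaks. C9-O5 rises to a double bond, and so does C1-C4. C6-C9 drops to a single bond, and so does C4-C7. What leaves is `COC(=O)O[C:4]([CH2:7][CH2:6][C:9](OC)=[O:5])=[CH2:1]`, a methyl ester with the carbonate oxygen still on C4.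
B: Where do the structures come from?
A: The saddle point and the minima on both sides were optimised at B3LYP-D3(BJ)/def2-SVP in the gas phase. All other levels are single points on those structures.
B: Give me the convention before any energy.
A: Gladly: unless something else is named, an energy here is an electronic energy at B3LYP-D3(BJ)/def2-SVP in the gas phase, and a barrier is counted from the reactant at its lowest located minimum.
B: How high is the barrier at the geometry's own level?
A: The saddle point stands as a 22.4 kcal/mol barrier in electronic energy above the reactant at its lowest located minimum at B3LYP-D3(BJ)/def2-SVP in the gas phase.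
B: And with the dispersion term left out?
A: That single point yields a 26.3 kcal/mol barrier in electronic energy above the reactant at its lowest located minimum at B3LYP/def2-SVP//B3LYP-D3(BJ)/def2-SVP in the gas phase.
B: What of the other three levels?
A: One gives a 31.0 kcal/mol barrier in electronic energy above the reactant at its lowest located minimum at M06-2X/def2-TZVP//B3LYP-D3(BJ)/def2-SVP in the gas phase. The next has a 25.9 kcal/mol barrier in electronic energy above the reactant at its lowest located minimum at PBE0-D3(BJ)/def2-TZVP//B3LYP-D3(BJ)/def2-SVP in the gas phase. The third comes out as a 29.3 kcal/mol barrier in electronic energy above the reactant at its lowest located minimum at ωB97M-V/def2-TZVP//B3LYP-D3(BJ)/def2-SVP in the gas phase.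
B: Now the reaction energies, in the same order. What does the geometry's own level say?
A: The rearrangement has a reaction energy of -38.4 kcal/mol in electronic energy between the separate, relaxed molecules of the two sides at B3LYP-D3(BJ)/def2-SVP in the gas phase. Taking away the dispersion term leaves a reaction energy of -36.2 kcal/mol in electronic energy between the separate, relaxed molecules of the two sides at B3LYP/def2-SVP//B3LYP-D3(BJ)/def2-SVP in the gas phase.
B: And the three others?
A: In turn we find a reaction energy of -35.1 kcal/mol in electronic energy between the separate, relaxed molecules of the two sides at M06-2X/def2-TZVP//B3LYP-D3(BJ)/def2-SVP in the gas phase. Then comes a reaction energy of -38.0 kcal/mol in electronic energy between the separate, relaxed molecules of the two sides at PBE0-D3(BJ)/def2-TZVP//B3LYP-D3(BJ)/def2-SVP in the gas phase. The remaining value is a reaction energy of -38.3 kcal/mol in electronic energy between the separate, relaxed molecules of the two sides at ωB97M-V/def2-TZVP//B3LYP-D3(BJ)/def2-SVP in the gas phase.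
B: How do the barriers stand against the geometry's own level, beginning with dispersion?
A: At B3LYP-D3(BJ)/def2-SVP, in electronic energy, the D3(BJ) dispersion term lowers the barrier, counted from the reactant at its lowest located minimum, by 3.9 kcal/mol.
B: And level by level?
A: Set against B3LYP-D3(BJ)/def2-SVP, M06-2X/def2-TZVP//B3LYP-D3(BJ)/def2-SVP raises the barrier, counted from the reactant at its lowest located minimum, by 8.6 kcal/mol, both in electronic energy in the gas phase. Set against B3LYP-D3(BJ)/def2-SVP, PBE0-D3(BJ)/def2-TZVP//B3LYP-D3(BJ)/def2-SVP raises the barrier, counted from the reactant at its lowest located minimum, by 3.5 kcal/mol, both in electronic energy in the gas phase. Set against B3LYP-D3(BJ)/def2-SVP, ωB97M-V/def2-TZVP//B3LYP-D3(BJ)/def2-SVP raises the barrier, counted from the reactant at its lowest located minimum, by 6.9 kcal/mol, both in electronic energy in the gas phase.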